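The bond to be made in `COC(=O)c1ccc([C:5]#[N+:8][N-:6][CH:7]=[CH2:9])cc1>>COC(=O)c1ccc([C:5]2=[N:8][N:6]=[CH:7][CH2:9]2)cc1` is C5-C9; the other bonds that take part, N6-C7, C5-N8, C7-C9 and N6-N8, join the same atoms on both sides of the arrow and change in order, the last only in its computed order. As drawn, from left to right, this step is a 1,5-electrocyclisation of an N-vinyl nitrile imine.

The reactant `[CH2:9]=[CH:7][N-:6][N+:8]#[C:5]c1ccc(C(=O)OC)cc1` holds an open chain of five labelled atoms, in the sequence C5, N8, N6, C7, C9. C5 is triply bonded to N8. N8 carries the formal positive charge and N6 the formal negative charge. N6 is singly bonded to C7, and C7 is doubly bonded to the terminal methylene carbon C9. The two ends of this chain are C5 and C9.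

The product `COC(=O)c1ccc([C:5]2=[N:8][N:6]=[CH:7][CH2:9]2)cc1` carries no formal charges. Its five labelled atoms make up a five-membered ring with two adjacent nitrogen atoms, closed by the new bond between C5 and C9. Read bond by bond, C5-C9 forms. N6-C7 rises to a double bond. C7-C9 drops to a single bond. C5-N8, drawn triple in the reactant, is drawn double in the product. N6-N8 is drawn single on both sides. The ring as drawn therefore holds two carbon-nitrogen double bonds, one on each side of the nitrogen pair, and a methylene carbon, C9, between C5 and C7.

The groups at the reacting atoms are few. C5 bears an aryl group, a benzene ring with a methyl ester group at the position para to C5, and this is the one substituent on the five labelled atoms. N6 and N8 bear no substituent on either side of the arrow. C7 carries one hydrogen and C9 two, in the reactant and in the product alike, so no hydrogen moves. The ester group lies outside the five labelled atoms and is drawn the same on both sides.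

A path was followed from the saddle point down to both ends, with the open chain at one end and the cyclic product at the other.

A bond's progress is the share made of its change in Wiberg bond order from end to end of the path; the energies, electronic, in the gas phase, at B3LYP-D3(BJ)/def2-SVP, count from the minimum at the reactant end of the path. 18.4 kcal/mol up to the saddle point, -37.4 kcal/mol from end to end of the path. At the saddle point C5-C9 measures 2.39 Å (bond order 0.33). There the forming bond has come 28% of its way; in its class, 104 steps computed alike, the median is 26% and eight of ten lie between 25% and 28%: this step lies at the upper edge of that span, within a point of its end. Up to a reaction energy of -39.9 kcal/mol, their median, these steps make up the more downhill half, with saddle points at a median of 26%; the other half at 27%: within a point of each other: in this class the two halves do not part; this step is of the less downhill half. Beside two other classes computed alike, from the most downhill on, each with its median reaction energy and the median of how far the bonds have come at its saddle points: this step's own class, 104 steps: -39.9 kcal/mol, 26%; 180 steps of the kind a 4 pi electrocyclic ring closure of a pentadienyl cation: -21.1 kcal/mol, 29%; 37 steps of the kind a five-centre loss of nitrous acid from a nitroalkane: +18.9 kcal/mol, 61%. On a next step of this step's class allow for 2 points to either side of the class's median: eight of ten or more of its steps lie within that. This step's reaction energy is better taken from ωB97M-V/def2-TZVP, which on the same geometries gives -49.9 kcal/mol. ωB97M-V/def2-TZVP also gives this step a barrier of 13.9 kcal/mol, though there it is not clearly the better level. At ωB97M-V/def2-TZVP the median reaction energy for this step's class would be about -51 kcal/mol in place of -39.9 kcal/mol.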